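How high is the barrier of this one step? I write the reaction down: `c1(nn(c(-c2ccccc2)c1)C(Cn1c(c2c(cccc2)[n:2][n:5]1)=O)=O)C.[CH2:8](C=C)[Br:4]>>n1([n:5][n+:2](c2ccccc2c1=O)[CH2:8]C=C)CC(n1nc(cc1-c1ccccc1)C)=O.[Br-:4]`.

The step is a substitution of halide by the ring nitrogen of a pyridine-type heteroarene.

I read the substrate. Its fused six-membered ring holds three nitrogens. N2 is bonded to N5 and to a carbon of the benzene ring, and it carries no substituent. N5 sits between N2 and the ring nitrogen that bears the side chain. That side chain is a methylene linked through a carbonyl to a pyrazole with methyl and phenyl groups. Now the allyl bromide. C8 carries Br4 and is joined to the carbon-carbon double bond.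

Two bonds are at stake: N2-C8 forms and C8-Br4 breaks. In the product, N2 bears a positive formal charge and Br4 is bromide.

I set the two sides next to each other. The two sides show C8-Br4 measuring 1.97 Å at the start of the path and N2-C8 measuring 1.48 Å in the path's last minimum. How long are these bonds at the transition state? The optimised structure has lengths of 1.88 Å for N2-C8 and 2.67 Å for C8-Br4 at the saddle point.

How much of each bond is present in that structure? Here, GFN2-xTB gave the Wiberg bond orders and the charges. The saddle point has N2-C8 with a bond order of 0.47 at the saddle and C8-Br4 with a bond order of 0.30. I also look at the ring bond beside the new one, and I find N5-N2 with a bond order of 1.52.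

Which partner gives electrons? The substrate has given up charge at the saddle point, and the allyl bromide has taken up charge at the saddle point.

Now I turn to the height.

Behind both geometries and energies stands a neural network potential named OrbMol v2. For the energy, energies are gas-phase electronic energy, counted from the complex of both partners, if nothing else is said. I commit to the answer: this step has a barrier of 38.8 kcal/mol. The path was followed from a single initial conformer. The potential was fitted to ωB97M-V with def2-TZVPD.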